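`Clc1cccc([C@@H:2]2[CH:9]=[CH:6][CH2:8][N:1]=[N:5]2)c1`

What has to be made and broken at C2-N5, C8-N1, N1-N5, C2-C9, C6-C8 and C9-C6 in `Clc1cccc([C@@H:2]2[CH:9]=[CH:6][CH2:8][N:1]=[N:5]2)c1>>Clc1cccc(/[CH:2]=[CH:9]\[CH:6]=[CH2:8])c1.[N:1]#[N:5]`?

As drawn, from left to right, this step is a retro-Diels-Alder loss of dinitrogen from a 3,6-dihydropyridazine to a diene.

What is the molecule on the left? It is a six-membered ring, closed by C2, C9, C6, C8, N1 and N5 in that sequence. The ring holds two double bonds, C9-C6 and N1-N5. C8 is a methylene carbon bonded to N1. C2 is bonded to N5 and is a stereocentre, bearing one hydrogen and a chlorophenyl ring with its chlorine meta to the point of attachment.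

What stands on the right? There are two molecules. One is dinitrogen, `N#N`. The other is the open-chain diene `[CH2:8]=[CH:6]/[CH:9]=[CH:2]\c1cccc(Cl)c1`, a chain of C2, C9, C6 and C8 with the chlorophenyl ring on C2 and a methylene end at C8. Across C2-C9, the chlorophenyl ring and C6 are drawn cis.

Which bonds are gone? C2-N5 breaks and C8-N1 breaks, and these are the two links between the nitrogen pair and the carbon chain.

Which bonds are new on the product side? N1-N5 rises to a triple bond, C2-C9 rises to a double bond and C6-C8 rises to a double bond, while C9-C6 drops to a single bond.

The comparison is of electronic energies in the gas phase; one set of geometries, optimised at B3LYP-D3(BJ)/def2-SVP, serves both levels; by reaction energy is meant the difference between the separate, relaxed molecules of the two sides.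

From M06-2X/def2-TZVP to ωB97M-V/def2-TZVP this step's reaction energy goes from -40.1 kcal/mol to -38.5 kcal/mol: the reaction energy shifts by +1.6 kcal/mol.

Over 345 counted steps of this class, the shift has its median at +1.1 kcal/mol; +0.6 kcal/mol to +1.8 kcal/mol holds eight of ten; this step, one of those counted, lies inside that span.

As to a further step of the class, add 1.1 kcal/mol to its reaction energy at M06-2X/def2-TZVP to estimate the one at ωB97M-V/def2-TZVP, allowing 0.7 kcal/mol, that span's farthest reach from its median; such a margin covers the move from one level to the other and says nothing of the error left at the second.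

On this step: -40.1 kcal/mol plus 1.1 kcal/mol gives -39.0 kcal/mol; the value computed at ωB97M-V/def2-TZVP is -38.5 kcal/mol; 0.5 kcal/mol apart, inside the margin.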